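The forecaster saw a drawing, the list of bonds that form and break, the level and the medium, and it saw no number from the calculation. The drawing to read is `C/[C:8](=[CH:6]/[C:4](c1c(F)c(F)c(F)c(F)c1F)=[O:1])[O:7][SiH3:9]>>C[C:8](/[CH:6]=[C:4](/c1c(F)c(F)c(F)c(F)c1F)[O:1][SiH3:9])=[O:7]`.

On the left, a silyl group with three hydrogens sits on O7. O7 is bonded to C8, and C8 carries a methyl group and a double bond to C6. C6 is joined to C4, which carries the pentafluorophenyl ring and the carbonyl oxygen O1. On the right, the silyl group sits on O1 and O7 has become the carbonyl oxygen on C8. The five atoms O7, C8, C6, C4 and O1 stay linked in the same order on both sides. O1-Si9 forms and O7-Si9 breaks. Along the chain, C8-O7 rises to a double bond and C4-C6 rises to a double bond, while O1-C4 drops to a single bond and C6-C8 drops to a single bond.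

The step drawn here, read from left to right, is a 1,5-shift of a silyl group between the two oxygens of a silyl enol ether of a 1,3-dicarbonyl compound.

From these structures the forecaster reasoned that the carbon chain would only re-pair its double bonds. It pictured silicon roughly midway between the two oxygens at the transition state, bound to both at once. It expected each partial bond to be stretched beyond a normal silicon-oxygen single bond. The forecaster thought the two oxygens would already be placed for the transfer. It reasoned that silicon could expand its coordination easily. It expected the small silyl group to keep the barrier down.

The two ends of the chain differ on paper, with the pentafluorophenyl ring on C4 and the methyl group on C8. The forecaster thought the ring would pull electron density away from O1. It expected O1 to be a somewhat weaker donor toward silicon than O7. It expected the forming bond O1-Si9 to be slightly longer than the breaking bond O7-Si9 at the transition state. The forecaster judged that the transition state would be central.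

Now to the calculated step, starting with what it costs. Unless something else is named, an energy here is a free energy (harmonic, 1 M) at ωB97M-V/def2-TZVP on geometries from B3LYP-D3(BJ)/def2-SVP in the gas phase, and a barrier is counted from the reactant at its lowest located minimum.

To carry silicon across from one oxygen to the other, the step needs a barrier in free energy (harmonic, 1 M) above the reactant at its lowest located minimum at ωB97M-V/def2-TZVP//B3LYP-D3(BJ)/def2-SVP in the gas phase that comes to 7.2 kcal/mol. The blind forecast of 16.0 kcal/mol for the barrier in free energy (harmonic, 1 M) above the reactant at its lowest located minimum at ωB97M-V/def2-TZVP//B3LYP-D3(BJ)/def2-SVP in the gas phase came out 8.8 kcal/mol too high. For the balance between the two sides of the drawing, the calculation has a reaction energy in free energy (harmonic, 1 M) between the separate, relaxed molecules of the two sides at ωB97M-V/def2-TZVP//B3LYP-D3(BJ)/def2-SVP in the gas phase that comes to 0.3 kcal/mol.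

Next comes the geometry around silicon. The silyl group starts out with O7-Si9 at 1.72 Å at the reactant end of the path and ends up with O1-Si9 at 1.72 Å at the product end of the path. Between those two structures, the new bond appears with O1-Si9 at 1.90 Å at the transition state. The forecast of 1.98 Å for O1-Si9 came out 0.08 Å too long, which counts as a hit. The old bond stands with O7-Si9 at 1.90 Å. The forecast of 1.93 Å for O7-Si9 came out 0.03 Å too long, which counts as a hit.

Lengths give the position of silicon, and the electrons in the bonds are the next thing a chemist would ask about. Charges are IAO charges and bond orders are Wiberg bond orders in the IAO basis, at B3LYP-D3(BJ)/def2-SVP.

Silicon is held by a bond order of 0.47 for O1-Si9 at the transition state and a bond order of 0.47 for O7-Si9. On the O1 side of the chain stand a bond order of 1.38 for O1-C4 and a bond order of 1.37 for C4-C6. On the O7 side stand a bond order of 1.33 for C6-C8 and a bond order of 1.41 for C8-O7.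

The three atoms at the centre of the transfer each have a pair of charges to compare. The receiving oxygen appears as O1 with a charge of -0.43 e at the reactant end of the path and O1 with a charge of -0.46 e at the transition state. The departing oxygen appears as O7 with a charge of -0.53 e at the reactant end of the path and O7 with a charge of -0.46 e at the transition state. The migrating atom appears as Si9 with a charge of 0.86 e at the reactant end of the path and Si9 with a charge of 0.85 e at the transition state.

That leaves the question of where the saddle point lies between the two ends. O1-Si9 has made 61% of its change in bond order, and O7-Si9 has made 38% of its change in bond order. On average the two forming and breaking bonds stand at 49% of their change in bond order. The blind forecast that the transition state would be central holds: the saddle point is central.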